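`COC(=O)[C:8](C)=[N+:1]=[N-:4].[CH2:3]=[CH2:6]`

Student: When this diazo ester meets ethene, what actually happens to the bonds on the way to the ring, and how high is the climb?

Let us start with the bonds. C8-C3 forms and N4-C6 forms. Those are the two new links, and nothing is marked as breaking outright. The diazo ester is `COC(=O)[C:8](C)=[N+:1]=[N-:4]`. In it C8 carries a methyl group and the ester group, and it is joined to N1, which bears the formal positive charge. N4 is the terminal nitrogen with the formal negative charge. Ethene is `[CH2:3]=[CH2:6]`, with two methylene ends, C3 and C6. The product is `COC(=O)[C@:8]1(C)[N:1]=[N:4][CH2:6][CH2:3]1`. Read it round: C8 to N1, N1 to N4, N4 to C6, C6 to C3, and C3 back to C8. That is a ring of five members as drawn. In the drawing C8-N1 drops to a single bond, and C3-C6 drops to a single bond. The formal charges on the two nitrogens are gone in the product.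

The drawings leave several things open. Where on the path does the transition state lie? Do the two new links change side by side, or does one run ahead of the other? Is there a resting place on the way? How high is the barrier?

Before any figure, two conventions. On the words used for the electrons, charges are IAO charges and bond orders are Wiberg bond orders in the IAO basis. On the energies, what follows is electronic energy at B3LYP-D3(BJ)/def2-SVP in the gas phase wherever nothing else is named, with each barrier counted from the complex of the two partners.

Now walk the path from the reactant end, and keep your eye on the two gaps, from C8 to C3 and from N4 to C6. The calculation finds that at 24% of the stretch of the path in which the bonds change the electronic energy at B3LYP-D3(BJ)/def2-SVP in the gas phase is 14.3 kcal/mol above the complex of the two partners, with C8-C3 at 2.44 Å (bond order 0.15), N4-C6 at 2.38 Å (0.15).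

Next, look for the top. In the computed path the transition state lies at 43% of the stretch of the path in which the bonds change. The reacting atoms there form a ring of five atoms, with the ester carbonyl group s-trans to the reacting C8-N1 double bond. As for its character, judged by how far the bond changes have come, the transition state is early.

Which of the two new links has come further at that point? The bond orders say that at the transition state, C8-C3 and N4-C6 are about equally far along. You can also ask where each one passes its midpoint: C8-C3 is half changed at 52% of the stretch of the path in which the bonds change, and N4-C6 is half changed at 53% of that stretch. On the matter of a resting place, the path runs in one stage.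

Now the height. The top of this path corresponds to a barrier in electronic energy above the complex of the two partners at B3LYP-D3(BJ)/def2-SVP in the gas phase that comes to 18.3 kcal/mol. A second treatment of the same geometries yields a barrier in electronic energy above the complex of the two partners at ωB97M-V/def2-TZVP//B3LYP-D3(BJ)/def2-SVP in the gas phase that comes to 19.8 kcal/mol.

Last, go on toward the product end and look again at the same two gaps, now inside a ring that is all but closed: at 96% of the stretch of the path in which the bonds change the electronic energy at B3LYP-D3(BJ)/def2-SVP in the gas phase is 15.8 kcal/mol below the complex of the two partners, with C8-C3 at 1.64 Å (bond order 0.92), N4-C6 at 1.64 Å (0.91).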